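`C[Si](C)(C)C[C:6]#[N+:8][N-:2]/[CH:5]=[N:1]/C`

A trimethylsilylmethyl group sits on C6 and a methyl group on N1 in `C[Si](C)(C)C[C:6]#[N+:8][N-:2]/[CH:5]=[N:1]/C>>C[Si](C)(C)C[c:6]1[n:1](C)[cH:5][n:2][n:8]1`. As drawn, from left to right, this step is a ring closure of an N-imidoyl nitrile imine to a 4H-1,2,4-triazole.

The reactant is an open chain. C6 carries the methylene that links it to the silicon atom, and C6 is triple-bonded to N8, which bears a formal plus charge. N8 is joined to N2, which bears a formal minus charge. N2 is bonded to C5, a carbon with one hydrogen, and C5 is double-bonded to N1. The new bond is C6-N1, and it joins the two ends of the chain. C5-N1 drops to a single bond. N2-C5 rises to a double bond. C6-N8 drops to a double bond. The product is a five-membered ring of C6, N1, C5, N2 and N8, drawn with no formal charges.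

No structure was relaxed in a solvent model: each such model acts on the gas-phase geometries as they are; all barriers rest on electronic energies from B3LYP-D3(BJ)/def2-SVP; a barrier is counted from the reactant at its lowest located minimum. This step's barrier is 9.6 kcal/mol in the gas phase and 7.7 kcal/mol in a conductor-like polarizable continuum model of acetonitrile; the shift with the change of medium is -1.9 kcal/mol. Taking the 65 counted steps of the class together, the shifts centre on a median of +0.9 kcal/mol, with eight of ten inside +0.1 kcal/mol to +1.4 kcal/mol; this step is not one of the counted; it lies below that span. Turning to a further step of this class, the barrier in the conductor-like model of acetonitrile is estimated as the one in the gas phase plus 0.9 kcal/mol; the margin on that is 0.8 kcal/mol, the span's greatest distance from the median; such a margin leaves the continuum model's own error aside; with 0.8 kcal/mol of margin on 0.9 kcal/mol, eight cases of ten share the sign of the shift, while its size runs from +0.1 kcal/mol to +1.4 kcal/mol: which way is settled, how far is not. With this step's own numbers the rule reads 9.6 kcal/mol plus 0.9 kcal/mol, or 10.5 kcal/mol; the barrier computed in the conductor-like model of acetonitrile is 7.7 kcal/mol; the two lie 2.8 kcal/mol apart, outside the margin; without the 0.9 kcal/mol of the rule the gap is 1.9 kcal/mol, the smaller of the two: here the 0.9 kcal/mol takes the estimate further off.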